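The groups at the reacting atoms can be read directly from the reaction as drawn: `[CH:3]#[N+:8][NH-:1].COC(=O)O[CH:7]=[CH2:6]>>COC(=O)O[C@@H:7]1[CH:3]=[N:8][NH:1][CH2:6]1`. As drawn, from left to right, this step is a 1,3-dipolar cycloaddition of a nitrile imine to an alkene. The nitrile imine `[CH:3]#[N+:8][NH-:1]` is a chain of three heavy atoms, C3, N8 and N1, with a formal positive charge on N8 and a formal negative charge on N1. Its two end atoms, C3 and N1, each carry one hydrogen and no further group. The alkene `COC(=O)O[CH:7]=[CH2:6]` has a methylene end at C6, and its other carbon, C7, bears one hydrogen and an oxygen atom of a methyl carbonate group. The product `COC(=O)O[C@@H:7]1[CH:3]=[N:8][NH:1][CH2:6]1` is a five-membered ring of three carbons and two nitrogens, and it carries no formal charges. C3-C7 is a new bond, joining the carbon end of the nitrile imine to the alkene carbon that bears the carbonate oxygen. N1-C6 is the second new bond, joining the nitrogen end to the methylene carbon. C7-C6 drops to a single bond. C3-N8 is drawn as a triple bond on the left and as a double bond in the ring. C7 is a stereocentre in the product, drawn with one configuration, and its four neighbours are the carbonate oxygen, a hydrogen, C3 and C6. The comparison is of electronic energies in the gas phase; each reaction energy is taken between the separate, relaxed molecules of the two sides; both levels are run on one set of geometries, from B3LYP-D3(BJ)/def2-SVP. This step's reaction energy is -63.6 kcal/mol at M06-2X/def2-TZVP and -66.9 kcal/mol at ωB97M-V/def2-TZVP: a shift of -3.3 kcal/mol. Within the class, over 323 counted steps, the shift has its median at -3.4 kcal/mol; -4.1 kcal/mol to -2.9 kcal/mol holds eight of ten; among those counted, this step lies inside that span. On a further step of the class, take 3.4 kcal/mol off its reaction energy at M06-2X/def2-TZVP to estimate the one at ωB97M-V/def2-TZVP, allowing 0.7 kcal/mol, as far as that span reaches from the median; that margin is on the change of level alone. For this step the rule yields -63.6 kcal/mol less 3.4 kcal/mol, that is -67.0 kcal/mol; the calculation at ωB97M-V/def2-TZVP has -66.9 kcal/mol, 0.1 kcal/mol away, inside the margin.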